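`Cl[C:9]#[N+:5][N-:2]c1ccccc1.CC[C:3]#[CH:8]`

The ring in which the bonds change at the saddle point has five atoms, C9, N5, N2, C8 and C3, and it belongs to the step `Cl[C:9]#[N+:5][N-:2]c1ccccc1.CC[C:3]#[CH:8]>>CC[c:3]1[c:9](Cl)[n:5][n:2](-c2ccccc2)[cH:8]1`. As drawn, from left to right, this step is a 1,3-dipolar cycloaddition of a nitrile imine to an alkyne. In `Cl[C:9]#[N+:5][N-:2]c1ccccc1` a chain of three heavy atoms runs from C9, which carries the chlorine, through N5 to N2, which carries the phenyl ring; N5 bears the formal positive charge and N2 the formal negative charge. In `[CH:8]#[C:3]CC` C3 carries the ethyl group, C8 carries the terminal hydrogen, and a triple bond joins the two. Two bonds form, C9-C3 and N2-C8. The product `CC[c:3]1[cH:8][n:2](-c2ccccc2)[n:5][c:9]1Cl` has a five-membered ring, in which the chlorine stays on C9, the ethyl group on C3 and the phenyl ring on N2, while C8 keeps its hydrogen.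

The saddle point and the minima on both sides were optimised at B3LYP-D3(BJ)/def2-SVP, and each other level here is a single point on those geometries. How high is this one barrier at each level? How far does the number shift from one level to another? And what becomes of it when the count starts somewhere else? The setting, unless another is named: electronic energy, B3LYP-D3(BJ)/def2-SVP, the gas phase, with a barrier measured from the separated molecules.

The first single point changes the basis set alone. From B3LYP-D3(BJ)/def2-SVP to B3LYP-D3(BJ)/6-31G(d)//B3LYP-D3(BJ)/def2-SVP the barrier, counted from the separated molecules, falls by 1.4 kcal/mol; both barriers are in electronic energy in the gas phase. The second single point has another functional and another basis set. From B3LYP-D3(BJ)/def2-SVP to ωB97M-V/def2-TZVP//B3LYP-D3(BJ)/def2-SVP the barrier, counted from the separated molecules, rises by 4.0 kcal/mol; both barriers are in electronic energy in the gas phase.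

With the shifts stated, the barriers themselves come next, in the same order of levels. The starting value is a barrier that comes to 1.9 kcal/mol in electronic energy above the separated molecules at B3LYP-D3(BJ)/def2-SVP in the gas phase. The first single point brings a barrier that comes to 0.5 kcal/mol in electronic energy above the separated molecules at B3LYP-D3(BJ)/6-31G(d)//B3LYP-D3(BJ)/def2-SVP in the gas phase. The second brings a barrier that comes to 5.9 kcal/mol in electronic energy above the separated molecules at ωB97M-V/def2-TZVP//B3LYP-D3(BJ)/def2-SVP in the gas phase.

Counting from the complex of the two partners opens a second series. Its starting value is a barrier that comes to 7.9 kcal/mol in electronic energy above the complex of the two partners at B3LYP-D3(BJ)/def2-SVP in the gas phase. The single point on the same geometries brings a barrier that comes to 6.9 kcal/mol in electronic energy above the complex of the two partners at B3LYP-D3(BJ)/6-31G(d)//B3LYP-D3(BJ)/def2-SVP in the gas phase. How far apart do the two counts stand? Counted from the complex of the two partners the barrier in electronic energy at B3LYP-D3(BJ)/def2-SVP in the gas phase is 6.0 kcal/mol higher than counted from the separated molecules. The depth of the complex is no sharp number here: in a double-zeta basis close partners borrow each other's basis functions, and that lowers both the complex and the transition state by a few kcal/mol against the separated molecules.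

What separates the two sides of the step as a whole? The reaction energies come in the same order of levels. The geometry's own level gives a -113.3 kcal/mol reaction energy in electronic energy between the separate, relaxed molecules of the two sides at B3LYP-D3(BJ)/def2-SVP in the gas phase. The first single point yields a -114.0 kcal/mol reaction energy in electronic energy between the separate, relaxed molecules of the two sides at B3LYP-D3(BJ)/6-31G(d)//B3LYP-D3(BJ)/def2-SVP in the gas phase. The second yields a -116.1 kcal/mol reaction energy in electronic energy between the separate, relaxed molecules of the two sides at ωB97M-V/def2-TZVP//B3LYP-D3(BJ)/def2-SVP in the gas phase.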